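I start with what is drawn. One partner is `[CH2:7]=[N+:1]=[N-:3]`. Its chain has three atoms: the methylene carbon C7, the central nitrogen N1 with a formal positive charge, and the terminal nitrogen N3 with a formal negative charge. C7 carries two hydrogens and nothing else.

The other partner is `CO/[CH:5]=[CH:4]/[N+](=O)[O-]`. It has a carbon-carbon double bond, C5-C4. A methoxy group sits on C5. A nitro group sits on C4. The two groups stand on opposite sides of the double bond as drawn.

The product is `CO[C@H:5]1[CH2:7][N:1]=[N:3][C@@H:4]1[N+](=O)[O-]`. I read a ring of five atoms in it: C5, C7, N1, N3, C4. The methoxy group is still on C5 and the nitro group is still on C4.

Now I list the bonds. C7-C5 forms. N3-C4 forms. C5-C4 drops to a single bond. C7-N1 drops to a single bond. That closes the ring, and I commit to this list.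

The reacting atoms form a ring of five at the transition state, the same five atoms as above.

My questions are these. Where do the atoms stand at the reactant end of the path? Where on the path does the transition state lie? How high is the barrier? Do the two new bonds change as a pair, or one and then the other? Where do they stand at the product end?

I need two conventions. One is for the bonds: by bond order is meant the Wiberg bond order in the IAO basis. One is for the energies: what follows is electronic energy at B3LYP-D3(BJ)/def2-SVP in the gas phase wherever nothing else is named, with each barrier counted from the complex of the two partners.

I walk the path from the reactant end. There I look at the two gaps, the one from the methylene carbon to the methoxy-bearing carbon and the one from the terminal nitrogen to the nitro-bearing carbon. In the calculation, at 4% of the stretch of the path in which the bonds change the electronic energy at B3LYP-D3(BJ)/def2-SVP in the gas phase is 8.3 kcal/mol above the complex of the two partners, with C7-C5 at 2.53 Å (bond order 0.09), N3-C4 at 2.75 Å (0.03).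

Next I look for the top of the path. According to the computed path, the transition state comes at 37% of the stretch of the path in which the bonds change. On its character, judged by how far the bond changes have come, the transition state is early.

How high is it? The calculation gives a barrier of 18.0 kcal/mol in electronic energy above the complex of the two partners at B3LYP-D3(BJ)/def2-SVP in the gas phase. A single-point energy on the same geometry yields a barrier of 18.5 kcal/mol in electronic energy above the complex of the two partners at ωB97M-V/def2-TZVP//B3LYP-D3(BJ)/def2-SVP in the gas phase.

Now the sequence question. I have two new bonds and I want to know how they share the path. As for the sequence, along the path C7-C5 changes before N3-C4. To pin that down by position, C7-C5 is half changed at 38% of the stretch of the path in which the bonds change, and N3-C4 is half changed at 63% of that stretch. On the form of the whole change, along the path the bonds change in one stage.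

That leaves the product end. I look at the same two contacts again, now as ring bonds, and at the energy beside them. Close to the product, at 98% of the stretch of the path in which the bonds change the electronic energy at B3LYP-D3(BJ)/def2-SVP in the gas phase is 10.2 kcal/mol below the complex of the two partners, with C7-C5 at 1.55 Å (bond order 0.95), N3-C4 at 1.65 Å (0.86).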